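Vinyl on one side, a sulfonyl group on the other: those are the groups at the reacting atoms in `C=C/[CH:4]=[N+:2](/C)[O-:5].CCS(=O)(=O)[C:9]#[N:7]>>C=C[C@H:4]1[N:2](C)[O:5][C:9](S(=O)(=O)CC)=[N:7]1`. As drawn, from left to right, this step is a 1,3-dipolar cycloaddition of a nitrone to a nitrile.

Take the nitrone. C4 is the carbon of its carbon-nitrogen double bond, and it carries one hydrogen and the vinyl group. The two vinyl carbons bear no label and stay out of the list of bonds that change. N2 carries a methyl group and the formal positive charge. O5 is bonded to N2 alone and carries the formal negative charge. The three atoms C4, N2 and O5 make a chain, and its two ends, C4 and O5, are the atoms that take on new partners.

Now the nitrile. C9 and N7 are joined by a triple bond. C9 is bonded to the sulfur of the sulfonyl group, and that sulfur holds two oxygens and an ethyl group. N7 carries nothing else: it is the open end of the molecule.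

The pairing can be read straight from the labels. The carbon end of the nitrone meets the nitrogen of the nitrile, and the new bond C4-N7 forms. The oxygen end meets the carbon that bears the sulfonyl group, and the new bond O5-C9 forms. In the same step C4-N2 drops to a single bond and N7-C9 drops to a double bond. N2-O5 is drawn as a single bond on both sides.

In the product both formal charges are gone. C4 now has four different neighbours: its hydrogen, the vinyl group, N2 and N7. It is a stereocentre, drawn as one configuration. N2 keeps its methyl group, and C9 keeps its sulfonyl group, now on a carbon double-bonded to N7. The drawn ring runs from C4 through N2, O5, C9 and N7 back to C4. At the saddle point the reacting atoms form a ring of five atoms.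

A bond's progress is the share made of its change in Wiberg bond order from end to end of the path; the energies, electronic, in the gas phase, at B3LYP-D3(BJ)/def2-SVP, count from the complex of the two partners. 17.9 kcal/mol up to the saddle point, -9.1 kcal/mol from end to end of the path. The saddle point has C4-N7 at 2.17 Å (bond order 0.32) and O5-C9 at 1.71 Å (bond order 0.55). The 57 steps of its class, computed alike, have a median of 40% for how far the two forming bonds have come at the saddle point, and eight of ten lie between 36% and 42%; here it is 42% on the mean: this step lies at the upper edge of that span, within a point of its end. Cut in two at their median reaction energy, -16.6 kcal/mol, these steps part so: the more downhill half has its saddle points at a median of 39%, the other half at 41%: in this class the bonds have come less far at the saddle points of the more downhill steps; this step is of the less downhill half. Three classes computed alike, in the order of their median reaction energies, each with that median and with the median of how far the bonds have come at its saddle points: 3,898 steps of the kind a Diels-Alder reaction: -35.0 kcal/mol, 35%; this step's own class, 57 steps: -16.6 kcal/mol, 40%; 89 steps of the kind a loss of carbon dioxide from a 1,3,4-oxadiazol-2(3H)-one to a nitrile imine: +38.3 kcal/mol, 70%. On a next step of this step's class allow for 4 points to either side of the class's median: eight of ten or more of its steps lie within that; less far the more downhill that next step is.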